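What sits where, reading the drawing: `O=[c:8]1[o:4][n:7][c:5](-[c:3]2cccc(OC(F)(F)F)c2)[o:2]1>>O=[C:8]=[O:4].FC(F)(F)Oc1ccc[c:3]([N:7]=[C:5]=[O:2])c1`. The left side is one five-membered ring of C8, O4, N7, C5 and O2. C8 is bonded to O2 and O4 and carries the exocyclic carbonyl oxygen. C5 is bonded to O2 and N7 and carries the benzene ring through C3. N7 is bonded to C5 and O4 and has no substituent of its own. The trifluoromethoxy group stands on the benzene ring, meta to C3, and on none of the labelled atoms.

As drawn, from left to right, this step is a loss of carbon dioxide from a dioxazolone to an isocyanate (the Lossen type).

Bookkeeping from the two sides: C3-N7 forms, C3-C5 breaks, N7-O4 breaks and C8-O2 breaks. One bond forms, three break, and the benzene ring ends up on N7. C5-O2 rises to a double bond. O4-C8 rises to a double bond. C8 leaves with O4 and the exocyclic oxygen as carbon dioxide, while N7, C5 and O2 stay as a chain on C3.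

The saddle point and the minima on both sides were optimised at B3LYP-D3(BJ)/def2-SVP in gas phase, and every other level in these notes is a single point on those geometries. How high is this saddle point? How far does that number differ from level to level? And how far does the reaction energy differ? What follows is electronic energy at B3LYP-D3(BJ)/def2-SVP in the gas phase wherever nothing else is named, with each barrier counted from the minimum at the reactant end of the path.

Shifts from the geometry's own level come next, one level at a time. For a change of basis set alone, going from B3LYP-D3(BJ)/def2-SVP to B3LYP-D3(BJ)/def2-TZVP//B3LYP-D3(BJ)/def2-SVP, in electronic energy in the gas phase, lowers the barrier, counted from the minimum at the reactant end of the path, by 4.3 kcal/mol. For a different functional, going from B3LYP-D3(BJ)/def2-SVP to M06-2X/6-311+G(d,p)//B3LYP-D3(BJ)/def2-SVP, in electronic energy in the gas phase, raises the barrier, counted from the minimum at the reactant end of the path, by 4.6 kcal/mol. With that same functional and a second basis set, going from B3LYP-D3(BJ)/def2-SVP to M06-2X/def2-TZVP//B3LYP-D3(BJ)/def2-SVP, in electronic energy in the gas phase, raises the barrier, counted from the minimum at the reactant end of the path, by 7.3 kcal/mol. The remaining level carries a third functional name, and going from B3LYP-D3(BJ)/def2-SVP to ωB97X-D/6-311+G(d,p)//B3LYP-D3(BJ)/def2-SVP, in electronic energy in the gas phase, moves the barrier, counted from the minimum at the reactant end of the path, by 0.8 kcal/mol, which counts as about the same.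

Now the barriers themselves, in the same order of levels. Keeping the structures of the saddle point and of the minima on both sides as B3LYP-D3(BJ)/def2-SVP gave them, the barrier in electronic energy above the minimum at the reactant end of the path in the gas phase is 42.5 kcal/mol at B3LYP-D3(BJ)/def2-SVP, 38.2 kcal/mol at B3LYP-D3(BJ)/def2-TZVP, 47.1 kcal/mol at M06-2X/6-311+G(d,p), 49.8 kcal/mol at M06-2X/def2-TZVP and 43.2 kcal/mol at ωB97X-D/6-311+G(d,p).

Now the two ends of the path. In the calculation, the geometry's own level comes to a -46.7 kcal/mol reaction energy in electronic energy between the minima at the two ends of the path at B3LYP-D3(BJ)/def2-SVP in the gas phase. Same functional name, other basis set: a -48.5 kcal/mol reaction energy in electronic energy between the minima at the two ends of the path at B3LYP-D3(BJ)/def2-TZVP//B3LYP-D3(BJ)/def2-SVP in the gas phase. The second functional name shows a -45.6 kcal/mol reaction energy in electronic energy between the minima at the two ends of the path at M06-2X/6-311+G(d,p)//B3LYP-D3(BJ)/def2-SVP in the gas phase. Its other basis set shows a -42.9 kcal/mol reaction energy in electronic energy between the minima at the two ends of the path at M06-2X/def2-TZVP//B3LYP-D3(BJ)/def2-SVP in the gas phase. The third functional name comes to a -47.4 kcal/mol reaction energy in electronic energy between the minima at the two ends of the path at ωB97X-D/6-311+G(d,p)//B3LYP-D3(BJ)/def2-SVP in the gas phase.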